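`OC[C:5]([CH2:8][O:2][CH:4]=[CH2:7])=[CH2:1]`

Reading the drawing from the middle outward, the one group of note is a hydroxymethyl group on C5, the middle carbon of the three-carbon unit C1, C5, C8. C5 carries a double bond to C1, a bare methylene end, and a single bond to C8, a methylene carbon that links to the ether oxygen O2. On the other side of O2 sits a vinyl group: C4 carries one hydrogen and is double-bonded to C7, another bare methylene end. The hydroxyl oxygen stands one carbon away from C5 and lies outside the set of atoms that react.

The starting material, `C=COCC(=C)CO`, is therefore an ether with an unsaturated arm on each side of its oxygen; with labels it reads `OC[C:5]([CH2:8][O:2][CH:4]=[CH2:7])=[CH2:1]`. Following the chain from one alkene end to the other gives C1, C5, C8, O2, C4, C7, which is six atoms. At the transition state these six reacting atoms form a ring, in a chair shape.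

In the reaction, C7-C1 forms and O2-C8 breaks. The other four bonds of the ring change order: C4-O2 rises to a double bond, C8-C5 rises to a double bond, C7-C4 drops to a single bond, and C5-C1 drops to a single bond.

The product is `C=C(CO)CCC=O`, or with labels `OC[C:5](=[CH2:8])[CH2:1][CH2:7][CH:4]=[O:2]`, an open-chain aldehyde with an alkene further along the chain. O2 is now the aldehyde oxygen on C4. C7 and C1 are two methylene carbons in the chain between C4 and C5. C5 still carries the hydroxymethyl group, unchanged, and C8 is now the methylene end of the new alkene.

A card of this reaction's class is counted over 55 reactions that we have computed ourselves, each with a path that joins its two ends; each is, as drawn, a Claisen-type [3,3]-sigmatropic rearrangement of an allyl vinyl or allyl aryl ether, sulfide or amine; all of them are computed here along the path that passes through a chair-shaped saddle point, and start from a 5-substituted allyl vinyl ether. Energies are electronic energies at ωB97M-V/def2-TZVP//B3LYP-D3(BJ)/def2-SVP in the gas phase; a barrier counts from the minimum at the reactant end of the path. The card's barriers have a median of 30.3 kcal/mol; eight of ten lie between 26.8 kcal/mol and 32.8 kcal/mol. With each member left out in turn, the median of the others misses its barrier by 1.9 kcal/mol on the mean and comes within two kcal/mol for 62% of them. This reaction's own estimate, made without it, is 30.4 kcal/mol. The barrier from the calculation itself is 29.8 kcal/mol. This barrier lies inside the span in which eight of ten of the card's barriers lie. The estimate came out 0.6 kcal/mol too high, a miss smaller than the card's mean error of 1.9 kcal/mol. At the saddle point, C7-C1 measures 2.24 Å to 2.38 Å in eight of ten of the card's reactions, 2.32 Å by the card's estimate and 2.40 Å in the calculation; O2-C8 measures 1.82 Å to 1.93 Å in eight of ten of the card's reactions, 1.90 Å by the card's estimate and 1.94 Å in the calculation. Judged by how far the bond changes have come, the transition state is central.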